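`C1N[C@H]1[C@@H]1[O:6][CH2:3]1`

The bonds at issue are H3a-H3b, C3-H3a, C3-H3b and C3-O6, in the reaction `C1N[C@H]1[C@@H]1[O:6][CH2:3]1>>C1N[C@H]1[C@@H]1[O+:6]=[C-:3]1.[H][H]`. This step is classed by the bonds that change in it: a hydrogen-hydrogen bond forms, two carbon-hydrogen bonds break and a carbon-oxygen single bond becomes a double bond; the other members are steps that start from one molecule, taken from two public data sets and computed anew, that share this pattern. The class takes in which changing bonds share an atom and leaves out all else in a structure; in size the members go up to 8 non-hydrogen atoms.

The reactant `C1N[C@H]1[C@H]1[CH2:3][O:6]1` is a single molecule made of two three-membered rings joined by one carbon-carbon bond: an aziridine, whose nitrogen carries a hydrogen, and an epoxide. The epoxide ring consists of O6, C3 and a methine carbon that carries the aziridine; C3 is a methylene carbon bearing H3a and H3b. The step takes one molecule to two, and both departing hydrogens stand on C3: C3-H3a breaks, C3-H3b breaks and H3a-H3b forms, giving the dihydrogen molecule `[H][H]`. At the saddle point, three of the four named atoms form a ring and the fourth lies outside it. In the other product, `[C-:3]1=[O+:6][C@H]1[C@H]1CN1`, C3-O6 rises to a double bond drawn within the three-membered ring. C3 there bears no hydrogen and a formal negative charge, and O6 bears a formal positive charge. These two formal charges stand on neighbouring atoms and cancel, leaving that molecule neutral overall.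

Measured from the minimum at the reactant end of the path, the two barriers share one level, B3LYP-D3(BJ)/def2-SVP in the gas phase, which also gave geometries and harmonic frequencies; in this class one molecule passes through the saddle point. The zero-point energy is the vibrational energy left at absolute zero; the saddle point's share less the starting point's is added to the electronic barrier. This step's barrier is 93.0 kcal/mol in electronic energy and 86.5 kcal/mol with zero-point energy: a correction of -6.5 kcal/mol. In the 64 steps counted for this class the median correction is -6.6 kcal/mol, four in five from -7.0 kcal/mol to -6.3 kcal/mol; this step's correction lies inside that range. A margin of 0.4 kcal/mol around the electronic barrier less 6.6 kcal/mol took in at least four in five of these steps: keep it for a further step. Tried on this step: 93.0 kcal/mol with 6.6 kcal/mol taken off comes to 86.4 kcal/mol; the calculation gives 86.5 kcal/mol: 0.1 kcal/mol off, inside the margin.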